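All that the forecaster saw was the drawn reaction, the bonds that change, the level and the medium. No number of the calculation was open to it. The reaction as drawn is `COC(=O)C[N:9](C)C.C[CH2:6][F:1]>>COC(=O)C[N+:9](C)(C)[CH2:6]C.[F-:1]`. The step drawn here, read from left to right, is a Menshutkin reaction (an amine with an alkyl halide). Partner A is `COC(=O)C[N:9](C)C`, which bears N9, and partner B is `C[CH2:6][F:1]`, which bears F1 and C6.

The structures can be read directly. In partner A, N9 carries two methyl groups and a methylene, and that methylene links N9 to the carbonyl carbon of the methyl ester. Partner B has two carbons, and C6 carries a methyl group and F1. Neither partner bears a formal charge and neither contains a ring. N9-C6 forms and C6-F1 breaks, so N9 ends with four carbon substituents and a positive charge, and F1 leaves as fluoride.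

The forecaster pictured N9 attacking C6 from the side opposite F1. The forecaster judged fluoride a poor leaving group and thought the carbon-fluorine bond short and strong. It reasoned that the ester group would pull electron density away from N9 through the methylene. It thought that the three carbon substituents on N9 would weaken the approach to a carbon bearing a methyl group. From these points the forecaster inferred a barrier that it fixed at a single value. The forecaster expected a late transition state because the leaving group would be poor and neutral partners would give an ion pair. It reasoned that C6-F1 would have to stretch considerably before fluoride could depart, and that N9-C6 would by then be fairly well formed. Each of these guesses gave one figure or one description to set against the calculation.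

What follows is electronic energy at B3LYP-D3(BJ)/ma-def2-SVP (with p functions on hydrogen) in a conductor-like polarizable continuum model of acetonitrile wherever nothing else is named, with each barrier counted from the complex of the two partners; the geometries were optimised in that medium too. The separate partners come first, with the HOMO of partner A at -6.1 eV and the LUMO of partner A at -0.5 eV. Beside them stand the HOMO of partner B at -9.2 eV and the LUMO of partner B at 0.5 eV. The gap from the HOMO of partner A to the LUMO of partner B, 6.5 eV, is smaller than the gap from the HOMO of partner B to the LUMO of partner A, 8.7 eV.

Attention then moves to the lengths of the two changing bonds. The lengths begin with C6-F1 at 1.42 Å at the reactant end of the path. The optimised saddle point has N9-C6 at 2.12 Å at the transition state. The forecast of 2.00 Å for N9-C6 came out 0.12 Å too short, which counts as a hit. For the breaking bond, the same structure has C6-F1 at 1.96 Å. The forecast of 2.05 Å for C6-F1 came out 0.09 Å too long, which counts as a hit. The remaining length is N9-C6 at 1.53 Å at the product end of the path.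

Lengths leave open how much of each bond is present at the saddle point, and that question goes to the bond orders. By bond order is meant the Wiberg bond order in the IAO basis, by charge the IAO charge. The computed structure carries a bond order of 0.39 for N9-C6 at the transition state and a bond order of 0.34 for C6-F1. N9-C6 stands at 42% of its change in bond order, and C6-F1 stands at 61% of its change in bond order. The two forming and breaking bonds have made 51% of their change in bond order on average. The blind forecast that the transition state would be late does not hold: the saddle point is central. Along the path the bonds change in one stage.

The next thing to trace across the saddle point is the charge passing between the two partners. Partner A has given up 0.31 e of charge at the transition state, and partner B has taken up 0.31 e of charge at the transition state.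

The energies of the step remain. The two ends of the path are separated by a reaction energy in electronic energy between the minima at the two ends of the path at B3LYP-D3(BJ)/ma-def2-SVP (with p functions on hydrogen) in a conductor-like polarizable continuum model of acetonitrile that comes to -4.2 kcal/mol. The climb to the saddle point comes out as a 23.2 kcal/mol barrier in electronic energy above the complex of the two partners at B3LYP-D3(BJ)/ma-def2-SVP (with p functions on hydrogen) in a conductor-like polarizable continuum model of acetonitrile. The blind forecast of 30.0 kcal/mol for the barrier in electronic energy above the complex of the two partners at B3LYP-D3(BJ)/ma-def2-SVP (with p functions on hydrogen) in a conductor-like polarizable continuum model of acetonitrile came out 6.8 kcal/mol too high.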